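`C[C:4]#[C:6]C.Cl[B:9](Cl)[Cl:8]`

The forecaster thought of the empty orbital on B9 on seeing these structures. Let us put them on the board and read them slowly: `C[C:4]#[C:6]C.Cl[B:9](Cl)[Cl:8]>>C/[C:4](=[C:6](\C)[Cl:8])[B:9](Cl)Cl`. As drawn, from left to right, this step is a haloboration of an alkyne, boron and the halogen adding to one side over four centres. Partner A is `C[C:4]#[C:6]C`, which bears C4 and C6, and partner B is `Cl[B:9](Cl)[Cl:8]`, which bears Cl8 and B9.

We read off the drawing what has to change. On the left, C4 and C6 share a triple bond, and each of them carries one methyl group, while B9 carries three chlorines, Cl8 among them. On the right, C4 holds B9 and a methyl group, C6 holds Cl8 and a methyl group, and B9 keeps two chlorines. Two bonds form, C4-B9 and C6-Cl8, and one breaks, B9-Cl8. The link between C4 and C6 is drawn as a double bond on the right.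

Now we follow the forecaster for a while. The forecaster reasoned that the empty orbital would accept density from the triple bond and pull C4 toward boron. It reasoned that C6 would then become electron-poor and that Cl8 would migrate to it. The two methyl groups should stabilise the positive character developing at C6. The two chlorines staying on boron should keep it strongly Lewis acidic. The forecaster argued that cleavage of the strong boron-chlorine bond would be the main cost of the barrier. The forecaster reasoned its way from that cost to a figure for the barrier above the separated molecules.

At the transition state the forecaster expected C4-B9 to have come a good way, because the contact between boron and the alkyne should lead the process. That length should stay longer than a finished carbon-boron bond and shorter than a van der Waals contact. The forecaster expected B9-Cl8 to be stretched but still unbroken. The forecaster guessed a length for each of these two bonds. The forecaster concluded that these lengths and a carbon-chlorine distance still long would mean balanced progress, and it expected a central transition state.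

We open the calculation now and take the bonds one at a time, starting with the bond to boron. The optimised transition state has a C4-B9 distance of 1.65 Å at the transition state. The forecast of 1.70 Å for C4-B9 is 0.05 Å longer than the calculated value and counts as a hit. The finished bond has a C4-B9 distance of 1.56 Å at the product end of the path.

We turn to the bond that breaks. It opens from a B9-Cl8 distance of 1.75 Å at the reactant end of the path and reaches a B9-Cl8 distance of 1.96 Å at the transition state. The forecast of 2.15 Å for B9-Cl8 is 0.19 Å longer than the calculated value. The remaining bond has a C6-Cl8 distance of 2.42 Å, then a C6-Cl8 distance of 1.78 Å at the product end of the path.

We can now ask how high the climb is. Energies are given in electronic energy at ωB97M-V/def2-TZVP//B3LYP-D3(BJ)/def2-SVP in the gas phase, unless something else is named, and a barrier is counted from the separated molecules. We split the climb into what the partners pay and what they get from each other. The 23.1 kcal/mol of electronic energy to distort partner A, the 31.6 kcal/mol of electronic energy to distort partner B and the electronic interaction energy of -46.5 kcal/mol between them add up to the barrier of 8.2 kcal/mol in electronic energy above the separated molecules at B3LYP-D3(BJ)/def2-SVP in the gas phase. The electronic distortion energy of partner B at B3LYP-D3(BJ)/def2-SVP in the gas phase, 31.6 kcal/mol, is larger than that of partner A, 23.1 kcal/mol. Our working figure for the climb is a barrier of 11.6 kcal/mol in electronic energy above the separated molecules at ωB97M-V/def2-TZVP//B3LYP-D3(BJ)/def2-SVP in the gas phase. The blind forecast of 21.0 kcal/mol for the barrier in electronic energy above the separated molecules at ωB97M-V/def2-TZVP//B3LYP-D3(BJ)/def2-SVP in the gas phase lies 9.4 kcal/mol over the calculated value. For the step from end to end we note a reaction energy in electronic energy between the separate, relaxed molecules of the two sides at ωB97M-V/def2-TZVP//B3LYP-D3(BJ)/def2-SVP in the gas phase that comes to -13.3 kcal/mol.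

How far has each bond come at the saddle point, and where has the charge gone? By bond order is meant the Wiberg bond order in the IAO basis, by charge the IAO charge, at B3LYP-D3(BJ)/def2-SVP. The bond order of C4-B9 at the transition state, 0.73, is larger than that of C6-Cl8, 0.28. Beside these we write a bond order of 0.78 for B9-Cl8 at the transition state and a bond order of 2.03 for C4-C6. Counted as shares of the whole change, C4-B9 stands at 76% of its change in bond order, C6-Cl8 stands at 28% of its change in bond order and B9-Cl8 stands at 37% of its change in bond order. Along the path C4-B9 changes before C6-Cl8, and along the path C6-Cl8 and B9-Cl8 change together.

Charge crosses between the molecules as well: partner A has given up 0.38 e of charge at the transition state, and partner B has taken up 0.38 e of charge at the transition state. On the carbon side we read a charge of -0.06 e on C6 at the reactant end of the path and a charge of 0.20 e on C6 at the transition state. On the migrating chlorine we read a charge of -0.04 e on Cl8 at the reactant end of the path and a charge of -0.17 e on Cl8 at the transition state. The path has a single stage. We put the three bonds on one scale: on average the three forming and breaking bonds stand at 47% of their change in bond order at the transition state. The blind forecast that the transition state would be central holds: this is a central transition state.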